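`[N-:1]=[N+:4]=[O:8].CNC(=O)[CH:5]=[CH2:2]>>CNC(=O)[C@@H:5]1[N:1]=[N:4][O:8][CH2:2]1`

`[N-:1]=[N+:4]=[O:8].C1CC1[CH:5]=[CH2:2]>>C1CC1[C@@H:5]1[N:1]=[N:4][O:8][CH2:2]1`

Read from left to right, both reactions drawn here are of one class: each is a 1,3-dipolar cycloaddition of nitrous oxide to an alkene.

The single change between the two structures is the group on C5: a methylcarbamoyl group in the methylcarbamoyl member, a cyclopropyl group in the cyclopropyl member. Nitrous oxide, the same partner in both, is a chain of three atoms, N1, N4 and O8, drawn with a negative charge on N1 and a positive charge on N4. The other partner is an alkene whose double bond C2-C5 joins a methylene end, C2, to the substituted carbon, C5. In both reactions two bonds form: O8-C2 and N1-C5. No bond breaks as drawn; O8-N4 drops to a single bond, and C2-C5 drops to a single bond. The changed group stands on C5, an atom that gains a bond, and lies outside the new ring. Each product is a ring of five atoms, C5, N1, N4, O8 and C2, with a double bond between N1 and N4.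

Each structure is the one optimised at B3LYP-D3(BJ)/def2-SVP, whatever the level of its energy; the barriers are given in electronic energy, in the gas phase; the two barriers have the same kind of zero: the separated molecules; a gap is called only where it is larger than 1.0 kcal/mol.

At M06-2X/def2-TZVP the calculation gives 29.8 kcal/mol for the methylcarbamoyl member and 32.4 kcal/mol for the cyclopropyl member; the methylcarbamoyl member's is the lower by 2.6 kcal/mol.

At ωB97M-V/def2-TZVP the barrier is 27.2 kcal/mol for the methylcarbamoyl member and 29.7 kcal/mol for the cyclopropyl member; the gap is 2.5 kcal/mol, and the lower barrier is the methylcarbamoyl member's.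

The barriers move by -2.6 kcal/mol for the methylcarbamoyl member and by -2.7 kcal/mol for the cyclopropyl member between M06-2X/def2-TZVP and ωB97M-V/def2-TZVP; the gap between the two, counted as the cyclopropyl member's barrier less the methylcarbamoyl member's, changes from +2.6 kcal/mol to +2.5 kcal/mol, by 0.1 kcal/mol.

For the 107 pairs counted in this class, which 124 reactions make up, the same change of level moves a barrier by 3.0 kcal/mol in the median and a pair's gap by 0.2 kcal/mol, sizes without sign; eight of ten gaps move by 0.3 kcal/mol or less; where the gap is called at M06-2X/def2-TZVP, in 56 pairs, the order holds at ωB97M-V/def2-TZVP in 52, turns in none and is too close to call in 4; the count takes in this pair too.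

Should a further pair of this class come up, the gap at M06-2X/def2-TZVP stands for the gap at ωB97M-V/def2-TZVP, give or take 0.3 kcal/mol in eight cases of ten; a barrier by itself moves by 3.0 kcal/mol in the median, at least twice as far as a gap (0.2 kcal/mol); these numbers leave aside how near either level comes to the truth.

With 0.1 kcal/mol, the move of this pair's gap lies within the allowance of 0.3 kcal/mol; the pair's order holds: the methylcarbamoyl member has the lower barrier at M06-2X/def2-TZVP and at ωB97M-V/def2-TZVP.

How often such an estimate holds was counted on some computed cases of the class; for further cases it may hold less often.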